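`CO[B:3](OC)[CH2:2]/[CH:4]=[CH:1]\C.FC[CH:5]=[O:7]`

Two methoxy groups sit on B3, and B3 also carries the methylene carbon C2. C2 is joined to C4, C4 is double-bonded to C1, and C1 bears a methyl group. On the other partner, C5 carries a fluoromethyl group and is double-bonded to O7. The reaction as drawn is `CO[B:3](OC)[CH2:2]/[CH:4]=[CH:1]\C.FC[CH:5]=[O:7]>>CO[B:3](OC)[O:7][C@H:5](CF)[C@H:1](C)[CH:4]=[CH2:2]`.

As drawn, from left to right, this step is an allylboration of an aldehyde.

Which bonds have to change? C1-C5 forms and B3-O7 forms, while C2-B3 breaks. C1-C4 drops to a single bond, C4-C2 rises to a double bond, and O7-C5 drops to a single bond.

What should the groups do to the barrier? The forecaster reasoned that the methoxy groups would weaken B3 as an acceptor and raise the barrier. The fluoromethyl group should make C5 more electrophilic and partly compensate, and the methyl group on C1 should add a small cost at the forming bond.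

What course should the bonds take? The forecaster reasoned that C1-C5 would form as the allyl group pivots, and that C2-B3 would lengthen only later as the double bond migrates. C1-C5 should therefore change earlier than C2-B3. The forecaster thought that carbon-carbon formation and the loss of boron would be coupled through the conjugated allyl system, so the event should run in a single stage with no intermediate. With this boron and this aldehyde, the transition state should be central.

The path comes next, and the level is B3LYP-D3(BJ)/def2-SVP in the gas phase and the energies are given in electronic energy, unless something else is named; a barrier is counted from the complex of the two partners. Bond orders are Wiberg bond orders in the IAO basis. Take the contact between B3 and O7, with C1 and C5 beside it. 2% into the stretch of the path in which the bonds change, the electronic energy at B3LYP-D3(BJ)/def2-SVP in the gas phase stands at 3.0 kcal/mol above the complex of the two partners; C1-C5 is 2.87 Å long (bond order 0.04), B3-O7 is 2.21 Å long (0.15), C2-B3 is 1.61 Å long (0.91).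

The reacting atoms form a ring of six atoms at the transition state, and the ring is a chair. Where on the way does it lie? The transition state lies at 44% of the stretch of the path in which the bonds change. As for its position, the blind forecast that the transition state would be central does not hold: the three forming and breaking bonds have made 33% of their change in bond order at the transition state, on average: by that measure (under 40% early, over 60% late) it is early; where it lies on the way, in per cent of the stretch, is another measure.

How high is the barrier? The calculation arrives at a barrier in electronic energy above the complex of the two partners at ωB97M-V/def2-TZVP//B3LYP-D3(BJ)/def2-SVP in the gas phase that comes to 10.6 kcal/mol. Beside it stands a barrier in electronic energy above the complex of the two partners at B3LYP-D3(BJ)/def2-SVP in the gas phase that comes to 7.9 kcal/mol. The blind forecast of 20.0 kcal/mol for the barrier in electronic energy above the complex of the two partners at B3LYP-D3(BJ)/def2-SVP in the gas phase was 12.1 kcal/mol too high.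

Do the bonds change together or one after the other? Along the path B3-O7 changes before C2-B3. In the calculation, B3-O7 is half changed at 41% of the stretch of the path in which the bonds change, and C2-B3 is half changed at 64% of that stretch. For the pair C1-C5 and C2-B3, the blind forecast that C1-C5 would change before C2-B3 along the path has the numbers leaning in its favour: the bond orders late on the path put C1-C5 ahead, though not by enough on every measure for a firm call.

And the stages of the path? The forecast that the path would run in one stage holds: the path runs in one stage.

The next atoms to look at are C1, C5, C2 and B3. 75% into the stretch of the path in which the bonds change, the electronic energy at B3LYP-D3(BJ)/def2-SVP in the gas phase stands at 7.8 kcal/mol below the complex of the two partners; C1-C5 is 1.76 Å long (bond order 0.79), B3-O7 is 1.44 Å long (0.92), C2-B3 is 2.01 Å long (0.31). At 75% of that stretch the path is not yet at its end: the energy there lies 30.3 kcal/mol above the minimum at the product end of the path. The step has a reaction energy of -38.1 kcal/mol in electronic energy between the minima at the two ends of the path at B3LYP-D3(BJ)/def2-SVP in the gas phase.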